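How high is the barrier when a rhodium hydride delivers its hydrogen to the terminal carbon of a bound alkene and leaves the metal on the substituted carbon? The step is drawn here: `[RhH:4]<-1(<-[C-:1]#[O+])(<-[CH2:2]=[CH:5]1[C@@H](C1C(=O)C=C(OC)C(=O)C=1)c1ccc(O)cc1)(<-[P](C(C)(C)C)(C(C)(C)C)C(C)(C)C)<-[C-]#[O+]>>[Rh:4]([C@@H:5]([C@H](c1ccc(cc1)O)C1C(=O)C=C(OC)C(=O)C=1)[CH3:2])(<-[P](C(C)(C)C)(C(C)(C)C)C(C)(C)C)(<-[C-]#[O+])<-[C-:1]#[O+]`. The step is an insertion of an alkene into a rhodium-hydrogen bond that gives the branched alkyl. In the starting complex Rh4 holds tri-tert-butylphosphine and two carbon monoxide ligands. The remaining sites of the metal hold H4 and the side-on alkene, whose terminal carbon is C2 and whose inner carbon is C5. C5 bears a saturated carbon, and that carbon holds a phenol ring and a six-membered quinone ring with a methoxy group. As drawn, C2-H4 forms, and Rh4-H4 and Rh4-C2 break. The product keeps Rh4 on C5, with C2 now a methyl group and the phosphine and both carbonyls still on the metal. The alkene starts turned across the bond from Rh4 to H4 and must line up on the way. Structures and energies were taken from a neural network potential named OrbMol v2. Forms with the ligands rearranged were not computed.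

A blind forecast, which saw the structures, the kind of step and a remark on the starting form, and no number, began from a crowded metal whose carbonyls drew away electron density and left the bound alkene fairly electrophilic. The forecaster reasoned that C2, C5, Rh4 and H4 had to come into one plane, and that the necessary turn of the alkene would lose some back-donation and push the large substituent on C5 towards the tert-butyl groups. Delivery of H4 to the unhindered carbon C2 would leave the metal beside the carbon carrying the quinone-like and phenol rings, a sterically poor placement. Against this the forecaster weighed the relief of crowding as the metal lost a coordination site, and the ease of hydride migration, with the spherical hydrogen orbital bonding in several directions at once. The forecaster settled on a moderate barrier, above that of a simple small alkene and far from prohibitive. The saddle point was pictured as early and tight, with the hydrogen bridging but still mostly held by the metal.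

The calculation then answers the forecast in turn. OrbMol v2 was fitted to ωB97M-V/def2-TZVPD, and a small network taught at this level on similar steps corrected its electronic energies. Zero-point energy is left out of the electronic energies, and a hydrogen moves in this step. Barriers start from the first minimum, in gas-phase electronic energy. The step passes over an 18.5 kcal/mol barrier. The barrier is that of one starting conformer. The guess for the barrier, 12.0 kcal/mol, came out 6.5 kcal/mol too low. Counted from the start, the final form is 1.0 kcal/mol higher. That form faces a return barrier of 17.5 kcal/mol.

The bond from the metal to the hydrogen comes first. Rh4-H4 is 1.54 Å in the reactant form and 1.62 Å in the transition state. The guess for Rh4-H4 at the saddle point, 1.64 Å, ended up 0.02 Å too long. The forming bond gives the other half of the saddle point. C2-H4 runs from 1.53 Å at the transition state to 1.09 Å in the product form. The forecast of 1.70 Å for C2-H4 in the transition state lay 0.17 Å too long. The atoms Rh4, H4, C2 and C5 make up the core of the saddle point. Rh4-C2 stands at 2.23 Å at the saddle point, and Rh4-C5 is 2.14 Å in the transition structure. The angle Rh4-H4-C2 is 90° in the transition state. The alkene carbons pass from a double bond to a single bond, as the drawing requires. C5-C2 passes from 1.39 Å in the reactant form to 1.44 Å in the transition structure and to 1.53 Å in the product form. One carbonyl carries a label, and its carbon is C1. Rh4-C1 is 1.92 Å in the reactant form, 1.95 Å in the transition state and 1.86 Å in the product form.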